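Take the step as drawn: `FC(F)(F)[C:4]#[N+:7][O-:5].FC(F)(F)Oc1ccc([C:6]#[N:1])cc1>>FC(F)(F)Oc1ccc(-[c:6]2[o:5][n:7][c:4](C(F)(F)F)[n:1]2)cc1`. On the left, C4 carries a trifluoromethyl group and is triply bonded to N7, which bears the formal positive charge and is joined to O5, which bears the formal negative charge. In the second reactant, C6 and N1 make up a cyano group, and C6 is attached to a benzene ring whose para position holds a trifluoromethoxy group. Two bonds form, C4-N1 and O5-C6, and these close a five-membered ring of C4, N7, O5, C6 and N1. The step drawn here, read from left to right, is a 1,3-dipolar cycloaddition of a nitrile oxide to a nitrile.

That much can be read without a calculation. What cannot be read is the height of the climb to the saddle point, and a sceptic has to ask what that phrase refers to. Is the barrier one number? Which energy does it count, and from what zero? What do vibrations and the standard state do to it?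

Before any number, the terms have to be fixed: what follows is electronic energy at ωB97M-V/def2-TZVP on geometries from B3LYP-D3(BJ)/def2-SVP in the gas phase wherever nothing else is named, with each barrier counted from the separated molecules. On that footing, the calculation has a barrier of 13.3 kcal/mol in electronic energy above the separated molecules at ωB97M-V/def2-TZVP//B3LYP-D3(BJ)/def2-SVP in the gas phase.

What do the zero-point vibrations do to this figure? Going from electronic energy to electronic energy with zero-point energy at B3LYP-D3(BJ)/def2-SVP in the gas phase moves the barrier, counted from the separated molecules, by 0.2 kcal/mol, which counts as about the same. The saddle point then carries a barrier of 13.5 kcal/mol in electronic energy with zero-point energy above the separated molecules at ωB97M-V/def2-TZVP//B3LYP-D3(BJ)/def2-SVP in the gas phase.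

Thermal terms are the next thing to check. Going from electronic energy to enthalpy at B3LYP-D3(BJ)/def2-SVP in the gas phase moves the barrier, counted from the separated molecules, by 0.1 kcal/mol, which counts as about the same. The step then shows a barrier of 13.4 kcal/mol in enthalpy above the separated molecules at ωB97M-V/def2-TZVP//B3LYP-D3(BJ)/def2-SVP in the gas phase.

The free energy of activation is the difference in Gibbs free energy between the saddle point and the separated molecules, the quantity that enters the rate of the step. What does it come to here? Going from electronic energy to free energy (harmonic, 1 atm) at B3LYP-D3(BJ)/def2-SVP in the gas phase raises the barrier, counted from the separated molecules, by 12.5 kcal/mol. The saddle point carries a barrier of 25.8 kcal/mol in free energy (harmonic, 1 atm) above the separated molecules at ωB97M-V/def2-TZVP//B3LYP-D3(BJ)/def2-SVP in the gas phase.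

A sceptic asks next what happens when the treatment of the vibrations is replaced. Going from electronic energy to free energy (low modes after Grimme, 1 atm) at B3LYP-D3(BJ)/def2-SVP in the gas phase raises the barrier, counted from the separated molecules, by 14.0 kcal/mol. The step then shows a barrier of 27.3 kcal/mol in free energy (low modes after Grimme, 1 atm) above the separated molecules at ωB97M-V/def2-TZVP//B3LYP-D3(BJ)/def2-SVP in the gas phase.

One choice remains open: what happens when a standard state of concentration takes the place of one of pressure? The harmonic treatment yields a barrier of 23.9 kcal/mol in free energy (harmonic, 1 M) above the separated molecules at ωB97M-V/def2-TZVP//B3LYP-D3(BJ)/def2-SVP in the gas phase. The treatment after Grimme yields a barrier of 25.4 kcal/mol in free energy (low modes after Grimme, 1 M) above the separated molecules at ωB97M-V/def2-TZVP//B3LYP-D3(BJ)/def2-SVP in the gas phase.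

Where does the step lead? The step has a -53.6 kcal/mol reaction energy in electronic energy between the minima at the two ends of the path at B3LYP-D3(BJ)/def2-SVP in the gas phase. The path has a -59.9 kcal/mol reaction energy in electronic energy between the minima at the two ends of the path at ωB97M-V/def2-TZVP//B3LYP-D3(BJ)/def2-SVP in the gas phase.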